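In `C[OH:9].[H]/N=[C:4](C)\[C:2](C)=N\[H]>>[H]/N=[C:4](/C)[O:9]C.[H]/N=[CH:2]\C`, H9-C2 and O9-C4 have to form and O9-H9 and C2-C4 have to break: what does this step look like, and how much does its barrier depend on the kind of calculation behind it?

The steps of one class all share one pattern of changing bonds between the same elements; in this step a carbon-hydrogen bond forms, a carbon-oxygen bond forms, a carbon-carbon bond breaks and a hydrogen-oxygen bond breaks; the members are steps that start from two molecules, taken from a public data set and computed anew. Of a structure only the changing bonds, and which of them have an atom in common, decide on membership; 10 non-hydrogen atoms is the largest member's size.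

Let us go through the drawing patiently. One molecule is methanol: O9 bears a methyl group and H9. The other is a diimine: C2 and C4 are joined by a single bond, and each of them bears one methyl group and a double bond to its own nitrogen, which carries a hydrogen. Neither carbon carries a hydrogen of its own, and C2-C4 is the one bond that holds the two halves of the diimine to each other. In this step H9 passes from O9 to C2, and O9 takes the place of C2 on C4. At the saddle point the reacting atoms O9, H9, C2 and C4 form a ring of four atoms. The products are two separate molecules, each with one imine nitrogen: C4 now bears O9, with its methyl group, and C2 now bears the former H9.

Counted from the separated molecules: electronic energies, gas phase, geometries from B3LYP-D3(BJ)/def2-SVP throughout. From B3LYP-D3(BJ)/def2-SVP to ωB97M-V/def2-TZVP this step's barrier goes from 69.5 kcal/mol to 79.1 kcal/mol: by +9.6 kcal/mol. In its class, 69 steps computed alike, the same change comes to +8.8 kcal/mol in the median and to between +6.8 kcal/mol and +10.3 kcal/mol in eight of ten: this step lies inside that span. The barrier at ωB97M-V/def2-TZVP of a next step computed alike is estimated by its barrier at B3LYP-D3(BJ)/def2-SVP with the class's median added, give or take 2.0 kcal/mol: eight of ten or more of the counted steps lay inside. This step's own barriers, 69.5 kcal/mol at B3LYP-D3(BJ)/def2-SVP and 79.1 kcal/mol at ωB97M-V/def2-TZVP, differ by 9.6 kcal/mol; adding the median gives 78.3 kcal/mol and leaves 0.8 kcal/mol: within the allowance. This step is one of the 69 steps counted.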